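What happens along the path when a nitrile imine bearing a chlorine and a phenyl ring adds to one double bond of a diene, and how high is the barrier?

At the reactant end of the path stand the two partners, `Cl[C:7]#[N+:5][N-:1]c1ccccc1` and `C=CC[CH:6]=[CH2:2]`, and the step as drawn is `Cl[C:7]#[N+:5][N-:1]c1ccccc1.C=CC[CH:6]=[CH2:2]>>C=CC[C@@H:6]1[N:1](c2ccccc2)[N:5]=[C:7](Cl)[CH2:2]1`. In the nitrile imine a chain of three atoms runs from C7, which carries the chlorine, through N5 to N1, which carries the phenyl ring. C7 is triply bonded to N5, N5 bears a formal positive charge and N1 a formal negative charge. In the diene, C6 and C2 are the two carbons of the double bond that reacts: C2 is a methylene end, and C6 carries the chain that ends in the other double bond, which stays as drawn.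

The step drawn here, read from left to right, is a 1,3-dipolar cycloaddition of a nitrile imine to an alkene.

Two bonds form, C7-C2 and N1-C6. They join the two ends of the three-atom chain to the two carbons of the double bond, so a ring of five atoms closes: C7, N5, N1, C6 and C2. C2-C6 drops to a single bond. C7-N5 is drawn triple on the left and double on the right, and the formal charges are gone on the right. In the drawn ring N1 keeps the phenyl ring, C7 keeps the chlorine, C6 keeps the chain, and C2 is a ring methylene.

To follow the path, energies and bond orders now have to come in. Unless something else is named, barriers are counted from the complex of the two partners and given in electronic energy, in the gas phase, at B3LYP-D3(BJ)/def2-SVP. Bond orders are Wiberg bond orders in the IAO basis.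

Where on the path does the transition state lie? The transition state comes at 27% of the stretch of the path in which the bonds change. The pairs of atoms to look at are C7 with C2 and N1 with C6: once 27% of the stretch of the path in which the bonds change lies behind, the electronic energy at B3LYP-D3(BJ)/def2-SVP in the gas phase has come to 3.7 kcal/mol above the complex of the two partners; C7-C2 measures 2.38 Å (bond order 0.20), N1-C6 measures 2.65 Å (0.13).

How high is the barrier at the transition state? The calculation finds a 3.7 kcal/mol barrier at B3LYP-D3(BJ)/def2-SVP in the gas phase, in electronic energy, above the complex of the two partners. Beside it stands a 6.8 kcal/mol barrier at ωB97M-V/def2-TZVP//B3LYP-D3(BJ)/def2-SVP in the gas phase, in electronic energy, above the complex of the two partners.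

How far have the bond changes come at the transition state? Judged by how far the bond changes have come at the transition state, 17% on average (under 40% early, over 60% late), the transition state is early; the per cent of the stretch says where it lies on the way, which is another measure. Along the path the bonds change in one stage.

Then the same pairs, C7 with C2 and N1 with C6, are the ones to read again: once 99% of the stretch of the path in which the bonds change lies behind, the electronic energy at B3LYP-D3(BJ)/def2-SVP in the gas phase has come to 50.3 kcal/mol below the complex of the two partners; C7-C2 measures 1.52 Å (bond order 0.99), N1-C6 measures 1.67 Å (0.86). The point at 99% of that stretch is not the path's end: its energy stands 16.0 kcal/mol above the minimum at the product end of the path. In the calculation the step has a reaction energy of -66.3 kcal/mol at B3LYP-D3(BJ)/def2-SVP in the gas phase, in electronic energy, between the minima at the two ends of the path.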